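`[CH:6]#[N+:1][CH2-:2].C1CO[CH:9]=[CH:5]C1>>C1CO[C@@H:9]2[CH:6]=[N:1][CH2:2][C@@H:5]2C1`

`CC[C:6]#[N+:1][CH2-:2].C1CO[CH:9]=[CH:5]C1>>CC[C:6]1=[N:1][CH2:2][C@H:5]2CCCO[C@@H:9]12`

As drawn, from left to right, either reaction is a 1,3-dipolar cycloaddition of a nitrile ylide to an alkene.

One group separates the two structures: C6 of the ylide carries a hydrogen in the hydrogen member and an ethyl group in the ethyl member. The rest of the two drawings is identical, except that the products are drawn with opposite configurations at both C5 and C9; that choice is arbitrary, as each reaction gives both enantiomers. The ylide is a chain of three atoms. C6 is the nitrile carbon, N1 bears the formal plus charge, and C2 is a methylene end with the formal minus charge. The alkene partner is a six-membered ring holding one oxygen and one carbon-carbon double bond, a dihydropyran. C9 is the alkene carbon bonded to the ring oxygen, and C5 is the alkene carbon bonded to a ring methylene. Two bonds form: C6-C9 and C2-C5. No bond breaks as drawn. C9-C5 drops to a single bond, and the triple bond of the ylide appears as a carbon-nitrogen double bond in the product. The changed group sits directly on a reacting atom: C6 is one end of the new bond C6-C9. Each product is a fused bicycle, in which a new five-membered ring containing the imine shares an edge with the oxygen ring. The imine carbon keeps the hydrogen in the hydrogen member and the ethyl group in the ethyl member.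

The level and the medium stay the same throughout: B3LYP-D3(BJ)/def2-SVP, in the gas phase; no structure is optimised anew for the other kind of energy: geometries and harmonic frequencies are those of B3LYP-D3(BJ)/def2-SVP; no lower barrier is named where the two lie within 1.0 kcal/mol; a barrier means, for both members, the height above the separated molecules; for the free energies every molecule counts as an ideal gas at 1 atm and 298.15 K; two freely moving molecules have become one body at the saddle point, which trades translation and rotation for vibration, and the free energy counts this trade where the electronic energy does not.

The barriers in electronic energy are 10.6 kcal/mol for the hydrogen member and 8.5 kcal/mol for the ethyl member; between the two lies a gap of 2.1 kcal/mol, the ethyl member being the lower.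

The hydrogen member's barrier stands at 23.4 kcal/mol and the ethyl member's at 21.6 kcal/mol in free energy: the ethyl member has the lower barrier, by 1.8 kcal/mol.

Between electronic energy and free energy the two barriers move by +12.8 kcal/mol (the hydrogen member) and +13.1 kcal/mol (the ethyl member); with its sign, as the ethyl member's barrier less the hydrogen member's, the gap reads -2.1 kcal/mol and then -1.8 kcal/mol: a move of 0.3 kcal/mol.

Among 128 counted pairs that 130 reactions of the class form, the median size of a barrier's move is 13.2 kcal/mol, that of a gap's move 0.3 kcal/mol; 0.7 kcal/mol or less is the move of eight gaps in ten; of the 94 pairs whose gap is called in electronic energy, the order in free energy is the same in 92, the reverse in none and too close to call in 2; this pair is one of those counted.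

Should a further pair of this class come up, the estimate of the gap in free energy is the gap in electronic energy, to within 0.7 kcal/mol in eight cases of ten; a single barrier is another matter: its median move, 13.2 kcal/mol, is at least twice the gap's, 0.3 kcal/mol; what is counted is what the change of the kind of energy does to a pair's gap, not the error of the harmonic treatment.

This pair's gap moves by 0.3 kcal/mol, within the allowance of 0.7 kcal/mol; the pair's order holds: the ethyl member has the lower barrier in electronic energy and in free energy.

How often such an estimate holds was counted on some computed cases of the class; for further cases it may hold less often.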